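We put the step on the board: `c1c(c(nc(N[C@H]2CC[C@H](OC)CC2)n1)N[C@@H]1CC[C@@H:3]([C@@H:4]([O:1][C:6](C)=[O:9])C1)C)C(=O)N>>c1nc(nc(c1C(N)=O)N[C@@H]1CC[C:3](C)=[CH:4]C1)N[C@H]1CC[C@@H](CC1)OC.C[C:6]([OH:9])=[O:1]`. On the left, C4 is a ring carbon that carries the acetate oxygen O1. Its ring neighbour C3 carries a methyl group and the hydrogen H3. O1 is bonded to C6, and C6 holds the carbonyl oxygen O9 and a second methyl group. The pyrimidine ring with its carboxamide and the methoxy-bearing cyclohexane ring lie outside the set of atoms that change. This is a loss of acetic acid from an acetate.

Now we list what must change. The O9-H3 bond forms, C4-O1 breaks and C3-H3 breaks, so one bond forms and two break. On the right, C3-C4 has become a ring double bond, with the methyl group on C3. In the acetic acid, C6-O9 drops to a single bond and O1-C6 becomes a double bond, so the oxygen that was attached to the ring is now the carbonyl oxygen. We want numbers for each of these bonds, and GFN2-xTB supplied the Wiberg bond orders.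

Let us begin with the reactant, where the two bonds that break have their ordinary single-bond form. The computation gives C4-O1 of length 1.46 Å at the reactant end of the path and C3-H3 at 1.09 Å at the reactant end.

What does the saddle point look like? How long is each of the three bonds there, and where does H3 stand between C3 and O9? The optimised structure has 1.42 Å for O9-H3 and 2.15 Å for C4-O1 and 1.25 Å for C3-H3 at the transition state. For comparison, the new bond in the acid appears with O9-H3 of length 0.98 Å at the path's end.

What do the bond orders say about these three bonds? We read an O9-H3 bond order of 0.28 at the saddle, a C4-O1 bond order of 0.22 and a C3-H3 bond order of 0.50. And the bonds whose order changes around C6? Here we find an O1-C6 bond order of 1.50 and a C6-O9 bond order of 1.42. In the ring, the computed structure has a C3-C4 bond order of 1.36.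

Now we turn to the energy. Gas-phase free energy (298 K, 1 atm, Grimme's treatment of low modes) is meant, counted from the reactant-side minimum. The neural network potential OrbMol v2 yielded structures and energies. The potential stands in for ωB97M-V in def2-TZVPD. Every electronic energy carries a correction from a small network taught on similar steps at the potential's target DFT level.

How high is the climb to this saddle point? The step faces a 37.1 kcal/mol barrier. And where do the alkene and the acetic acid lie? For the overall change the computation shows a reaction energy that comes to -3.2 kcal/mol, from one end of the path to the other, where the products lie together as one complex. The barrier comes from one starting conformer. The thermal terms stem from the uncorrected potential.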